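Let us put on the board what the forecaster could see, and what it could not. It had the two drawn structures, `N#[C:7][CH:6](N)[C:9](N)=[O:4]` and `N#[C:7][O:4]/[C:9](N)=[CH:6]/N`, the list of bonds that change, the level and the medium. It had no energy, no length and no bond order from the calculation.

We read the structures ourselves. C7 is the carbon of the cyano group, and in the reactant it hangs on C6, which also carries an amino group. C6 is joined to C9, the carbon of the amide group, and C9 carries O4. In the product the cyano group sits on the oxygen. The C6-C7 bond breaks and the C7-O4 bond forms. The C9-O4 bond drops to a single bond, and the C6-C9 bond rises to a double bond. There is one molecule only, so C7, C6, C9 and O4 have to close a ring of four atoms on the way.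

Now the forecast. The forecaster reasoned that a cyano group should migrate most easily as a nearly anionic fragment over a cationic frame of three atoms. It thought that the two amino groups would stabilise positive charge spread over C6, C9 and O4. The forecaster argued that this should bring the barrier down against that of an unsubstituted alkyl cyanide, but that a four-centre shift with charge separation would still be costly in the gas phase. For the geometry, it expected both partial bonds to be stretched beyond ordinary single bonds, with C7 roughly equidistant from its two partners. The forecaster thought the breaking bond should be the longer of the two, since a carbon-carbon bond would be the longer one at equilibrium. Finally, the forecaster pictured a bridged and almost symmetric migration, and it concluded that the transition state would lie in the middle of the path.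

We turn to the calculation, geometry to begin with. For the bond to oxygen, the optimised saddle point has C7-O4 at 1.50 Å at the transition state. On that distance, the forecast of 2.00 Å for C7-O4 came out 0.50 Å too long. The bond that C7 gives up starts as C6-C7 at 1.48 Å at the reactant end of the path, and we then find C6-C7 at 1.97 Å at the transition state. The forecast of 2.15 Å for C6-C7 came out 0.18 Å too long.

How far have the bonds come? A word on the bookkeeping before we answer: charges are IAO charges and bond orders are Wiberg bond orders in the IAO basis, at B3LYP-D3(BJ)/def2-SVP. By that count, C7-O4 stands at 66% of its change in bond order at the transition state, and C6-C7 stands at 57% of its change in bond order. On average the two forming and breaking bonds stand at 61% of their change in bond order. As for where the saddle point lies, the blind forecast that the transition state would be central does not hold: the transition state is late.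

That leaves the height of the climb. Our convention for it: what follows is electronic energy at ωB97M-V/def2-TZVP on geometries from B3LYP-D3(BJ)/def2-SVP in the gas phase wherever nothing else is named, with each barrier counted from the minimum at the reactant end of the path. For the shift of the cyano group the calculation gives a barrier of 81.1 kcal/mol in electronic energy above the minimum at the reactant end of the path at ωB97M-V/def2-TZVP//B3LYP-D3(BJ)/def2-SVP in the gas phase. Against this number, the blind forecast of 36.0 kcal/mol for the barrier in electronic energy above the minimum at the reactant end of the path at ωB97M-V/def2-TZVP//B3LYP-D3(BJ)/def2-SVP in the gas phase came out 45.1 kcal/mol too low.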